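`c1(NCC[N:4]([CH:7]2[CH2:3][CH2:6][N:5]([C:8](OC(C)(C)C)=[O:9])[CH2:1][CH2:2]2)C)ccc2c(CCS2(=O)=O)c1`

Look first at what hangs on the ring, Sam. The ring nitrogen N5 carries a carbamate: N5-C8 is the bond to the carbonyl carbon, C8 holds the carbonyl oxygen O9, and a tertiary butyl group sits on the ester oxygen. Across the ring, C7 carries the amine nitrogen N4, which bears a methyl group and an ethylene chain. That chain ends at an aniline nitrogen on a benzene ring, and the benzene ring is fused to a cyclic sulfone. Here is the whole molecule: `c1(NCC[N:4]([CH:7]2[CH2:3][CH2:6][N:5]([C:8](OC(C)(C)C)=[O:9])[CH2:1][CH2:2]2)C)ccc2c(CCS2(=O)=O)c1`.

The motion is a piperidine ring passing out of its chair. The atoms that fold are C3-C6-N5-C1-C2-C7, with C1 and C6 flanking N5, and C2 and C3 flanking C7. The carbamate and the long amine arm sit at opposite ends of that ring and ride along as it folds. Behind the structures and energies stands the neural network potential OrbMol v2.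

The drawing leaves several things open. Which way does N4 point from C7 in the chair, axial or equatorial? What shapes do the ends of the path take? How deep does the ring pucker at each point? Does N5 stay flat through the fold, or does it go pyramidal? How does the carbamate sit about N5-C8 at the top of the climb? And what does the fold cost in energy?

From the chair the ring passes to a boat-like form. In the chair, N4 on C7 is axial. The path starts from this chair, which need not be the lower one. The ring's puckering amplitude is 0.56 Å in the chair, 0.61 Å in the transition structure and 0.73 Å in the boat-like form. The angle sum at N5 moves from about 360° through 359° at the transition state to about 360°. At the saddle point the tilt about N5-C8, counted from flat, comes to about 0°.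

The zero is the first minimum, with gas-phase electronic energy. Leaving the chair, the ring makes a climb of 6.7 kcal/mol to the saddle point. The path was traced from a single initial conformer. The boat-like form sits behind a barrier of 3.3 kcal/mol for the way back. The potential was built to copy ωB97M-V in def2-TZVPD. The end lies 3.4 kcal/mol above the start. The inverted chair lies beyond this step and was left out.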